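`O=[S@:9](c1c(F)c(F)c(F)c(F)c1F)[O:4][CH2:3][CH:6]=[CH2:5]>>O=[S:9](c1c(F)c(F)c(F)c(F)c1F)([CH2:5][CH:6]=[CH2:3])=[O:4]`

`COC(=O)c1ccc([S@@:9](=O)[O:4][CH2:3][CH:6]=[CH2:5])cc1>>COC(=O)c1ccc([S:9](=O)([CH2:5][CH:6]=[CH2:3])=[O:4])cc1`

The two reactions drawn here belong to one class: read from left to right, each is a [2,3] rearrangement of an allyl sulfinate to an allyl sulfone.

Same in both: the reacting part. Each molecule has a sulfur, S9, carrying one aryl group, one terminal oxygen and O4, and O4 carries the allyl chain, with C3 as the methylene bonded to oxygen, then C6, then the terminal alkene carbon C5. In both reactions C5-S9 forms and C3-O4 breaks. The double bond shifts along the chain: C5-C6 drops to a single bond and C6-C3 rises to a double bond. O4-S9 rises to a double bond as well, and at the transition state the reacting atoms form a ring of five atoms. The one thing that differs is the aryl group on S9. In the pentafluorophenyl member it is a benzene ring with fluorine on all five free ring carbons. In the 4-(methoxycarbonyl)phenyl member it is a benzene ring with a methyl ester on the carbon opposite S9 and hydrogen on the other four free ring carbons. Either way the group is bonded directly to S9, an atom that gains a bond, and to none of O4, C3, C6 or C5. The products are allyl sulfones: S9 carries the aryl group, two oxygens and C5, and the chain ends in C3 as a new terminal methylene.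

One set of geometries, from B3LYP-D3(BJ)/def2-SVP, serves both kinds of energy, and the harmonic frequencies come from there too; for either member a barrier is the height above the reactant at its lowest located minimum; two barriers that lie 1.0 kcal/mol or less apart count as too close to call; the numbers compared are barriers at B3LYP-D3(BJ)/def2-SVP in the gas phase; for the free energies every molecule counts as an ideal gas at 1 atm and 298.15 K. For the pentafluorophenyl member the barrier in electronic energy is 37.2 kcal/mol, for the 4-(methoxycarbonyl)phenyl member it is 35.0 kcal/mol, a gap of 2.2 kcal/mol with the 4-(methoxycarbonyl)phenyl member as the lower. In free energy the calculation gives 36.8 kcal/mol for the pentafluorophenyl member and 35.1 kcal/mol for the 4-(methoxycarbonyl)phenyl member; between the two lies a gap of 1.7 kcal/mol, the 4-(methoxycarbonyl)phenyl member being the lower. Between electronic energy and free energy the two barriers move by -0.4 kcal/mol (the pentafluorophenyl member) and +0.1 kcal/mol (the 4-(methoxycarbonyl)phenyl member); the gap, the 4-(methoxycarbonyl)phenyl member's barrier less the pentafluorophenyl member's, goes from -2.2 kcal/mol to -1.7 kcal/mol: a move of 0.5 kcal/mol. Taking the counted pairs of the class together, 97 pairs of 65 reactions, a gap moves by 0.7 kcal/mol in the median where a barrier moves by 0.5 kcal/mol (sizes alone), and by 1.4 kcal/mol or less in eight pairs of ten; where the gap is called in electronic energy, in 66 pairs, the order holds in free energy in 44, turns in none and is too close to call in 22; the count takes in this pair too. With a further pair of the class in view, the gap in free energy is estimated as the gap in electronic energy, plus or minus 1.4 kcal/mol in eight cases of ten; the barriers themselves move no further in this class: 0.5 kcal/mol in the median against 0.7 kcal/mol; these numbers are on the change of the kind of energy alone, not on how true the harmonic treatment is. This pair's gap moves by 0.5 kcal/mol, within the allowance of 1.4 kcal/mol; the 4-(methoxycarbonyl)phenyl member has the lower barrier in electronic energy and in free energy alike: the order holds.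

How often such an estimate holds was counted on some computed cases of the class; for further cases it may hold less often.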